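`CO[B:4](OC)[CH2:7]/[CH:8]=[CH:5]/c1ccccc1Cl`

A: Boron B4 carries two methoxy groups and the methylene carbon C7. C7 is bonded to C8, C8 is double-bonded to C5, and C5 bears an ortho-chlorophenyl ring and one hydrogen.

B: So boron stands at one end of a three-carbon chain and the aryl ring at the other. Draw the step.

A: `CO[B:4](OC)[CH2:7]/[CH:8]=[CH:5]/c1ccccc1Cl>>CO[B:4](OC)[C@H:5](c1ccccc1Cl)[CH:8]=[CH2:7]`

B: Which bonds change?

A: B4-C5 forms and B4-C7 breaks. C8-C5 drops to a single bond, and C7-C8 rises to a double bond. In the product, C5 carries boron, the aryl ring, one hydrogen and C8, and C7 is a terminal methylene.

As drawn, from left to right, this step is a 1,3-borotropic shift of an allylboron compound.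

B: Where do the geometries come from?

A: The saddle point and the minima on both sides were optimised at B3LYP-D3(BJ)/def2-SVP. Every other level is a single point on those geometries.

B: Then two questions are open. How high is the barrier at each level, and what is the reaction energy at each?

A: One convention for all that comes: unless something else is named, an energy here is an electronic energy at B3LYP-D3(BJ)/def2-SVP in the gas phase, and a barrier is counted from the minimum at the reactant end of the path. The optimised structures give a barrier of 41.6 kcal/mol in electronic energy above the minimum at the reactant end of the path at B3LYP-D3(BJ)/def2-SVP in the gas phase.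

B: Now change the basis set alone.

A: The step then shows a barrier of 42.9 kcal/mol in electronic energy above the minimum at the reactant end of the path at B3LYP-D3(BJ)/6-31G(d)//B3LYP-D3(BJ)/def2-SVP in the gas phase.

B: Take away the dispersion term, at both basis sets.

A: The calculation gives a barrier of 44.3 kcal/mol in electronic energy above the minimum at the reactant end of the path at B3LYP/def2-SVP//B3LYP-D3(BJ)/def2-SVP in the gas phase. With the other basis set, the step shows a barrier of 45.5 kcal/mol in electronic energy above the minimum at the reactant end of the path at B3LYP/6-31G(d)//B3LYP-D3(BJ)/def2-SVP in the gas phase.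

B: One level remains.

A: It gives a barrier of 39.9 kcal/mol in electronic energy above the minimum at the reactant end of the path at ωB97X-D/def2-SVP//B3LYP-D3(BJ)/def2-SVP in the gas phase.

B: Now the reaction energies, in the same order.

A: The step starts from a 4.6 kcal/mol reaction energy in electronic energy between the minima at the two ends of the path at B3LYP-D3(BJ)/def2-SVP in the gas phase. Next comes a 5.5 kcal/mol reaction energy in electronic energy between the minima at the two ends of the path at B3LYP-D3(BJ)/6-31G(d)//B3LYP-D3(BJ)/def2-SVP in the gas phase. The two levels with the dispersion term gone give a 7.5 kcal/mol reaction energy in electronic energy between the minima at the two ends of the path at B3LYP/def2-SVP//B3LYP-D3(BJ)/def2-SVP in the gas phase and an 8.3 kcal/mol reaction energy in electronic energy between the minima at the two ends of the path at B3LYP/6-31G(d)//B3LYP-D3(BJ)/def2-SVP in the gas phase. The remaining level gives a 4.2 kcal/mol reaction energy in electronic energy between the minima at the two ends of the path at ωB97X-D/def2-SVP//B3LYP-D3(BJ)/def2-SVP in the gas phase.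

B: And the barrier at each level, set against the level of the geometries?

A: Starting with the basis set, in electronic energy in the gas phase, the change from B3LYP-D3(BJ)/def2-SVP to B3LYP-D3(BJ)/6-31G(d)//B3LYP-D3(BJ)/def2-SVP raises the barrier, counted from the minimum at the reactant end of the path, by 1.3 kcal/mol.

B: With the dispersion term gone?

A: In electronic energy in the gas phase, the change from B3LYP-D3(BJ)/def2-SVP to B3LYP/def2-SVP//B3LYP-D3(BJ)/def2-SVP raises the barrier, counted from the minimum at the reactant end of the path, by 2.6 kcal/mol. With the other basis set, in electronic energy in the gas phase, the change from B3LYP-D3(BJ)/def2-SVP to B3LYP/6-31G(d)//B3LYP-D3(BJ)/def2-SVP raises the barrier, counted from the minimum at the reactant end of the path, by 3.9 kcal/mol (this shift includes the effect of dropping the dispersion correction).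

B: And the remaining level?

A: In electronic energy in the gas phase, the change from B3LYP-D3(BJ)/def2-SVP to ωB97X-D/def2-SVP//B3LYP-D3(BJ)/def2-SVP lowers the barrier, counted from the minimum at the reactant end of the path, by 1.7 kcal/mol.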